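Which bonds have to be made and broken here, label by label? Read them off the reaction as drawn: `FC(F)[C:4]1=[CH:9][C@@H:7](c2ccccc2)[N:3]=[N:5][CH2:2]1>>FC(F)[C:4](/[CH:9]=[CH:7]/c1ccccc1)=[CH2:2].[N:3]#[N:5]`. As drawn, from left to right, this step is a retro-Diels-Alder loss of dinitrogen from a 3,6-dihydropyridazine to a diene.

Start with the reactant, `FC(F)[C:4]1=[CH:9][C@@H:7](c2ccccc2)[N:3]=[N:5][CH2:2]1`. What do you see? You see a six-membered ring of four carbons and two nitrogens, and going round it you meet C4, C9, C7, N3, N5 and C2. Two of its bonds are drawn double: C9-C4 and N5-N3.

What sits on those atoms? C4 carries the difluoromethyl group and no hydrogen. C9 bears one hydrogen. C7 bears one hydrogen and a phenyl ring, and it is the one stereocentre of the molecule. C2 is a methylene carbon. The two nitrogens carry nothing beyond their ring bonds.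

Now, what has to break? Two bonds: C7-N3 breaks and C2-N5 breaks. Each of them joins a ring carbon to one of the two nitrogens, and with both gone the ring is open.

And what is made? Nothing between atoms that were apart: every bond that gains order joins two atoms already bonded in the reactant. N5-N3 rises to a triple bond, and N3 and N5 come away as `N#N`. In the carbon chain C2, C4, C9, C7, the bond C4-C2 rises to a double bond, C7-C9 rises to a double bond, and C9-C4 drops to a single bond.

The diene `[CH2:2]=[C:4](/[CH:9]=[CH:7]/c1ccccc1)C(F)F` therefore ends in a methylene carbon at C2, keeps the difluoromethyl group on C4, and has the phenyl ring on C7, with the new C7-C9 double bond drawn E.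

Both barriers count from the reactant at its lowest located minimum, at B3LYP-D3(BJ)/def2-SVP in the gas phase, with geometries and harmonic frequencies of that level; in this class one molecule passes through the saddle point. Zero-point energy is what a molecule's vibrations keep at absolute zero; a barrier takes in its change from starting point to saddle point. The barrier goes from 6.1 kcal/mol in electronic energy to 4.6 kcal/mol with zero-point energy: by -1.5 kcal/mol. In the 337 reactions counted for this class the median correction is -1.8 kcal/mol, four in five from -2.0 kcal/mol to -1.6 kcal/mol. A margin of 0.2 kcal/mol around the electronic barrier less 1.8 kcal/mol took in at least four in five of these reactions: keep it for a further reaction. Here: 6.1 kcal/mol less 1.8 kcal/mol leaves 4.3 kcal/mol, against 4.6 kcal/mol computed: 0.3 kcal/mol apart, outside the margin.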